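In `Clc1ccccc1[N:7]=[N+:9]=[N-:1].COC(=O)[CH:4]=[CH2:5]>>COC(=O)[C@@H:4]1[N:1]=[N:9][N:7](c2ccccc2Cl)[CH2:5]1` the bonds to be made are N7-C5 and N1-C4. N7 is the azide nitrogen attached to the chlorinated benzene ring, N9 is the central nitrogen and N1 the terminal one; C4 carries the ester group, and C5 is the methylene end of the alkene. C5-C4 drops to a single bond and N7-N9 drops to a single bond, whereas N1-N9 is drawn double on both sides of the arrow. The product `COC(=O)[C@H:4]1[CH2:5][N:7](c2ccccc2Cl)[N:9]=[N:1]1` has a five-membered ring of N1, N9, N7, C5 and C4, with the benzene ring on N7 and the ester group on C4. The step drawn here, read from left to right, is a 1,3-dipolar cycloaddition of an azide to an alkene.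

The saddle point was located at B3LYP-D3(BJ)/def2-SVP, and the minima on both sides were optimised at that level as well. At the saddle point the reacting atoms form a ring of five atoms, and the carbonyl group on C4 is s-cis, its oxygen on the same side of its bond to C4 as the double bond C5-C4. Two questions are open. How high is the barrier at the level of the geometry, and how much energy does the step release? What do these quantities come to at other levels, each a single point on those structures?

The setting, unless another is named: electronic energy, B3LYP-D3(BJ)/def2-SVP, the gas phase, with a barrier measured from the separated molecules. Ring closure through this saddle point costs a barrier of 9.8 kcal/mol at B3LYP-D3(BJ)/def2-SVP in the gas phase, in electronic energy, above the separated molecules. The step comes with a -25.3 kcal/mol reaction energy at B3LYP-D3(BJ)/def2-SVP in the gas phase, in electronic energy, between the separate, relaxed molecules of the two sides.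

Next comes M06-2X/def2-TZVP, a single point on the structures above. Ring closure now costs a barrier of 17.1 kcal/mol at M06-2X/def2-TZVP//B3LYP-D3(BJ)/def2-SVP in the gas phase, in electronic energy, above the separated molecules. In electronic energy in the gas phase, the change from B3LYP-D3(BJ)/def2-SVP to M06-2X/def2-TZVP//B3LYP-D3(BJ)/def2-SVP raises the barrier, counted from the separated molecules, by 7.3 kcal/mol. The step carries a -25.9 kcal/mol reaction energy at M06-2X/def2-TZVP//B3LYP-D3(BJ)/def2-SVP in the gas phase, in electronic energy, between the separate, relaxed molecules of the two sides.

The remaining single point uses PBE0-D3(BJ)/def2-SVP. Ring closure here costs a barrier of 9.4 kcal/mol at PBE0-D3(BJ)/def2-SVP//B3LYP-D3(BJ)/def2-SVP in the gas phase, in electronic energy, above the separated molecules. The step carries a -33.1 kcal/mol reaction energy at PBE0-D3(BJ)/def2-SVP//B3LYP-D3(BJ)/def2-SVP in the gas phase, in electronic energy, between the separate, relaxed molecules of the two sides. In electronic energy in the gas phase, the change from B3LYP-D3(BJ)/def2-SVP to PBE0-D3(BJ)/def2-SVP//B3LYP-D3(BJ)/def2-SVP moves the barrier, counted from the separated molecules, by 0.4 kcal/mol: the two values count as about the same.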